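Let us put on the board what the forecaster could see, and what not. It had the two structures, the list of bonds that change, and the method; it had no energy, no distance and no bond order. The reactant is `O[c+:4]1[n-:6][cH:8][n:2][nH:1]1`, a five-membered ring drawn with a positive C4 that carries the hydroxyl group, a negative N6 beside it, then C8 with H8, then N2, then N1 with its own hydrogen, which closes the ring back onto C4. The product is `O[C:4]([N:6]=[C:8]=[NH:2])=[NH:1]`, an open chain without formal charges. To get from one to the other, N2-N1 breaks, C8-H8 breaks and N2-H8 forms. The hydrogen moves from the carbon to the neighbouring nitrogen, and the ring opens at the nitrogen-nitrogen bond.

Now the reasoning from the structures alone. The forecaster reasoned that the nitrogen-nitrogen bond is weak and would cleave readily. It expected the stretching of that bond to leave N2 short of electrons, so that the hydrogen on the adjacent carbon should slide across with little resistance. The forecaster pictured a transition state in which N2-N1 would be strongly elongated while C8-H8 would be only slightly stretched. The forecaster judged that one bond far along and one hardly started should average to a central transition state. The barrier was expected to be moderate, and the forecaster thought that it would come mainly from the cost of breaking the nitrogen-nitrogen bond and giving up the ring conjugation.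

We turn to the geometry of the calculation, bond by bond, and we begin with the hydrogen. The optimised ring starts with a C8-H8 distance of 1.09 Å at the reactant end of the path, and the saddle point shows a C8-H8 distance of 1.21 Å at the transition state. On this carbon-hydrogen distance, the forecast of 1.20 Å for C8-H8 is 0.01 Å shorter than the calculated value and counts as a hit. At the other side of the moving hydrogen we find an N2-H8 distance of 1.50 Å, against an N2-H8 distance of 1.02 Å at the product end of the path.

Next the ring bond that opens. In the reactant minimum there is an N2-N1 distance of 1.36 Å at the reactant end of the path, and at the top of the path the computed structure has an N2-N1 distance of 2.49 Å at the transition state. The forecast of 1.95 Å for N2-N1 is 0.54 Å shorter than the calculated value.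

How far has each bond come in electronic terms? A word on definitions before we write anything down: by bond order is meant the Wiberg bond order in the IAO basis, by charge the IAO charge, at B3LYP-D3(BJ)/def2-SVP. With that settled, N2-N1 stands at 84% of its change in bond order at the transition state, and C8-H8 stands at 40% of its change in bond order. For the new bond to nitrogen, N2-H8 stands at 30% of its change in bond order. We can set the two breaking bonds side by side: the bond order of N2-N1 at the transition state, 0.21, is smaller than that of C8-H8, 0.57. As for the sequence, along the path C8-H8 lags behind N2-N1, and along the path N2-N1 changes before N2-H8. Putting the three bonds on one scale, on average the three forming and breaking bonds stand at 51% of their change in bond order at the transition state. Where that places the saddle point: the blind forecast that the transition state would be central holds: the transition state is central.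

The open end of the chain deserves one look at its charge. N1 carries a charge of -0.16 e on N1 at the reactant end of the path and a charge of -0.51 e on N1 at the transition state.

What remains on the board is the energy, and here we need the convention: the level is ωB97M-V/def2-TZVP//B3LYP-D3(BJ)/def2-SVP in the gas phase and the energies are given in electronic energy, unless something else is named; a barrier is counted from the minimum at the reactant end of the path. The two ends of the path are separated by an 11.6 kcal/mol reaction energy in electronic energy between the minima at the two ends of the path at ωB97M-V/def2-TZVP//B3LYP-D3(BJ)/def2-SVP in the gas phase. For the climb to the saddle point the calculation gives a 79.2 kcal/mol barrier in electronic energy above the minimum at the reactant end of the path at ωB97M-V/def2-TZVP//B3LYP-D3(BJ)/def2-SVP in the gas phase. Set against this height, the blind forecast of 28.0 kcal/mol for the barrier in electronic energy above the minimum at the reactant end of the path at ωB97M-V/def2-TZVP//B3LYP-D3(BJ)/def2-SVP in the gas phase lies 51.2 kcal/mol under the calculated value.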